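The ring of atoms in which the bonds change is where I begin. I write the reaction as drawn: `C=C/[CH:3]=[N+:5](/C)[O-:9].COC(=O)C[C:4]#[CH:2]>>C=C[C@@H:3]1[N:5](C)[O:9][C:4](CC(=O)OC)=[CH:2]1`. At the saddle point the reacting atoms form a ring of five: C3, N5, O9, C4 and C2. I walk round it. C3 is doubly bonded to N5. N5 bears the positive charge and a methyl group. O9 is bonded to N5 and carries the negative charge. C3 also holds a vinyl group. In the other molecule, C4 and C2 share the triple bond. C2 holds a hydrogen. C4 holds a methylene group with the ester group on it.

As drawn, from left to right, this step is a 1,3-dipolar cycloaddition of a nitrone to an alkyne.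

Now the changes. C3-C2 forms. O9-C4 forms. C3-N5 drops to a single bond. C2-C4 is drawn triple on the left and double on the right. The vinyl group stays on C3 and the ester group stays on the chain at C4.

The structures come next. The saddle point and the minima on both sides were optimised at B3LYP-D3(BJ)/def2-SVP, in gas phase. Every other level is a single point on those structures. I have three questions. How high is the barrier at the level of the optimisation? What does each other level give? How far does each stand from that starting number?

What follows is electronic energy at B3LYP-D3(BJ)/def2-SVP in the gas phase wherever nothing else is named, with each barrier counted from the separated molecules. The calculation gives a barrier of 7.2 kcal/mol at B3LYP-D3(BJ)/def2-SVP in the gas phase, in electronic energy, above the separated molecules. Next to it I set a barrier of 14.7 kcal/mol at B3LYP/6-31G(d)//B3LYP-D3(BJ)/def2-SVP in the gas phase, in electronic energy, above the separated molecules. Then comes a barrier of 5.8 kcal/mol at PBE0-D3(BJ)/def2-SVP//B3LYP-D3(BJ)/def2-SVP in the gas phase, in electronic energy, above the separated molecules. I continue with a barrier of 13.3 kcal/mol at M06-2X/def2-TZVP//B3LYP-D3(BJ)/def2-SVP in the gas phase, in electronic energy, above the separated molecules. I close the series with a barrier of 15.0 kcal/mol at ωB97X-D/def2-TZVP//B3LYP-D3(BJ)/def2-SVP in the gas phase, in electronic energy, above the separated molecules.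

Now the reaction energies, level by level in the same sequence. I start with a -45.3 kcal/mol reaction energy at B3LYP-D3(BJ)/def2-SVP in the gas phase, in electronic energy, between the separate, relaxed molecules of the two sides. Beside it stands a -39.8 kcal/mol reaction energy at B3LYP/6-31G(d)//B3LYP-D3(BJ)/def2-SVP in the gas phase, in electronic energy, between the separate, relaxed molecules of the two sides. I note a -52.8 kcal/mol reaction energy at PBE0-D3(BJ)/def2-SVP//B3LYP-D3(BJ)/def2-SVP in the gas phase, in electronic energy, between the separate, relaxed molecules of the two sides. Then I have a -45.1 kcal/mol reaction energy at M06-2X/def2-TZVP//B3LYP-D3(BJ)/def2-SVP in the gas phase, in electronic energy, between the separate, relaxed molecules of the two sides. The series ends with a -45.1 kcal/mol reaction energy at ωB97X-D/def2-TZVP//B3LYP-D3(BJ)/def2-SVP in the gas phase, in electronic energy, between the separate, relaxed molecules of the two sides.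

Back to the barrier, for my third question. I keep the sequence of levels. Set against B3LYP-D3(BJ)/def2-SVP, B3LYP/6-31G(d)//B3LYP-D3(BJ)/def2-SVP raises the barrier, counted from the separated molecules, by 7.5 kcal/mol, both in electronic energy in the gas phase. Next, set against B3LYP-D3(BJ)/def2-SVP, PBE0-D3(BJ)/def2-SVP//B3LYP-D3(BJ)/def2-SVP lowers the barrier, counted from the separated molecules, by 1.4 kcal/mol, both in electronic energy in the gas phase. Then, set against B3LYP-D3(BJ)/def2-SVP, M06-2X/def2-TZVP//B3LYP-D3(BJ)/def2-SVP raises the barrier, counted from the separated molecules, by 6.1 kcal/mol, both in electronic energy in the gas phase. And at the end of the series, set against B3LYP-D3(BJ)/def2-SVP, ωB97X-D/def2-TZVP//B3LYP-D3(BJ)/def2-SVP raises the barrier, counted from the separated molecules, by 7.8 kcal/mol, both in electronic energy in the gas phase.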